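How much does the barrier of this step change when the level of theory changes?

Good question, and we can take it slowly, starting with what the drawing shows: `c1ccc(-c2cccc([C:6]3=[CH:1][C:10](=[O:2])[C:8](=[O:3])[O:9]3)c2)nc1>>c1ccc(-c2cccc([C:6]([CH:1]=[C:10]=[O:2])=[O:9])c2)nc1.[C-:8]#[O+:3]`. In the reactant, a five-membered ring holds C6, C1, C10, C8 and O9. C6 carries the aryl group, a benzene ring with a pyridine ring on it, and its neighbours in the ring are C1, which bears one hydrogen, and the ring oxygen O9. C10 and C8 sit side by side, each with a carbonyl oxygen: O2 on C10 and O3 on C8. C8 is also bonded to O9.

Two bonds break, O9-C8 and C8-C10, and C8 leaves with O3 as carbon monoxide. O9-C6 rises to a double bond, C1-C6 drops to a single bond, C10-C1 rises to a double bond, and C8-O3 rises to a triple bond. As drawn, from left to right, this step is a loss of carbon monoxide from a furan-2,3-dione to an alpha-oxoketene.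

The saddle point and the minima on both sides were optimised at B3LYP-D3(BJ)/def2-SVP, and every other level here is a single point on those geometries. Two questions are open. What does going to another level do to the barrier? And how high does the barrier stand at each level?

Energies are given in electronic energy at B3LYP-D3(BJ)/def2-SVP in the gas phase, unless something else is named, and a barrier is counted from the reactant at its lowest located minimum.

Start with the shifts. In electronic energy in the gas phase, the change from B3LYP-D3(BJ)/def2-SVP to B3LYP-D3(BJ)/def2-TZVP//B3LYP-D3(BJ)/def2-SVP lowers the barrier, counted from the reactant at its lowest located minimum, by 3.0 kcal/mol. Next, in electronic energy in the gas phase, the change from B3LYP-D3(BJ)/def2-SVP to M06-2X/6-311+G(d,p)//B3LYP-D3(BJ)/def2-SVP moves the barrier, counted from the reactant at its lowest located minimum, by 0.0 kcal/mol, which counts as about the same. For the third shift, in electronic energy in the gas phase, the change from B3LYP-D3(BJ)/def2-SVP to PBE0-D3(BJ)/def2-SVP//B3LYP-D3(BJ)/def2-SVP raises the barrier, counted from the reactant at its lowest located minimum, by 6.3 kcal/mol.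

Now for the barriers themselves. Keeping the structures of the saddle point and of the minima on both sides as B3LYP-D3(BJ)/def2-SVP gave them, the barrier in electronic energy above the reactant at its lowest located minimum in the gas phase is 28.5 kcal/mol at B3LYP-D3(BJ)/def2-SVP, 25.5 kcal/mol at B3LYP-D3(BJ)/def2-TZVP, 28.5 kcal/mol at M06-2X/6-311+G(d,p), 34.8 kcal/mol at PBE0-D3(BJ)/def2-SVP and 29.5 kcal/mol at ωB97X-D/6-311+G(d,p).

That leaves the two ends of the step, the furan-2,3-dione on one side and the alpha-oxoketene with carbon monoxide on the other. The calculation gives a 22.4 kcal/mol reaction energy in electronic energy between the separate, relaxed molecules of the two sides at B3LYP-D3(BJ)/def2-SVP in the gas phase. Beside it stands a 16.0 kcal/mol reaction energy in electronic energy between the separate, relaxed molecules of the two sides at B3LYP-D3(BJ)/def2-TZVP//B3LYP-D3(BJ)/def2-SVP in the gas phase. Next comes a 14.0 kcal/mol reaction energy in electronic energy between the separate, relaxed molecules of the two sides at M06-2X/6-311+G(d,p)//B3LYP-D3(BJ)/def2-SVP in the gas phase. The remaining entries are a 30.2 kcal/mol reaction energy in electronic energy between the separate, relaxed molecules of the two sides at PBE0-D3(BJ)/def2-SVP//B3LYP-D3(BJ)/def2-SVP in the gas phase and a 16.0 kcal/mol reaction energy in electronic energy between the separate, relaxed molecules of the two sides at ωB97X-D/6-311+G(d,p)//B3LYP-D3(BJ)/def2-SVP in the gas phase.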